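`N#C[C:6]#[N+:2][O-:9].N#C[C:5]1=[CH:8]CCC1=O`

On seeing the structures, the forecaster thought that the ring double bond would be strongly polarised, with C5 carrying both the cyano group and the ring carbonyl and C8 being the site for a nucleophilic end to attack.

The step drawn here, read from left to right, is a 1,3-dipolar cycloaddition of a nitrile oxide to an alkene.

Partner A is `N#C[C:6]#[N+:2][O-:9]`, which bears N2, C6 and O9, and partner B is `N#C[C:5]1=[CH:8]CCC1=O`, which bears C5 and C8. As drawn, N2 bears a formal positive charge, O9 a formal negative charge, and C6 a cyano group. In partner B, C5 and C8 are the two alkene carbons of a five-membered ring, and C5 is bonded to the carbonyl carbon. Two bonds form, C6-C8 and O9-C5, while C8-C5 drops to a single bond and C6-N2 drops to a double bond.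

The forecaster mistook the carbon end of the nitrile oxide for the more nucleophilic terminus, which is in fact the oxygen, and reasoned that the carbon end would pair well with C8. It expected C6-C8 to run ahead at the transition state, with O9-C5 trailing. By the same mistake it took the oxygen end for the less nucleophilic partner, and it also reasoned that C5 would become a quaternary centre, so the carbon-oxygen bond should stay the longer of the two.

For the barrier, the cyano group on the dipole should lower the dipole's orbitals and leave both partners electron-poor, which would make the orbital match less favourable. Against that, the forecaster judged nitrile oxide additions to be intrinsically facile and the ring alkene to be well exposed, and it inferred a figure for the barrier from that balance. The forecaster concluded that the transition state should be early, since the forming bonds would still be long and the reactants only mildly distorted in a strongly exothermic step.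

Now the calculation, and geometry comes first. The optimised structure has a C6-C8 distance of 2.10 Å at the transition state. The forecast of 2.15 Å for C6-C8 came out 0.05 Å too long, which counts as a hit. On the oxygen side, the same structure shows an O9-C5 distance of 2.44 Å. The forecast of 2.55 Å for O9-C5 came out 0.11 Å too long, which counts as a hit. For scale, the path ends with a C6-C8 distance of 1.52 Å at the product end of the path, alongside an O9-C5 distance of 1.47 Å.

Next, how far the bonding has come. Charges are IAO charges and bond orders are Wiberg bond orders in the IAO basis, at B3LYP-D3(BJ)/def2-SVP. The two new contacts carry a C6-C8 bond order of 0.35 at the transition state and an O9-C5 bond order of 0.17. The remaining three bonds keep a C6-N2 bond order of 1.94, a C8-C5 bond order of 1.46 and an N2-O9 bond order of 1.51. C6-C8 has made 36% of its change in bond order, and O9-C5 has made 19% of its change in bond order. On average the two forming bonds stand at 27% of their change in bond order. The blind forecast that the transition state would be early holds: this is an early transition state.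

That leaves the energy. Barriers are counted from the separated molecules; unless something else is named they are given in enthalpy, in the gas phase, at ωB97M-V/def2-TZVP//B3LYP-D3(BJ)/def2-SVP. Overall, the step has a reaction energy of -37.0 kcal/mol in enthalpy between the separate, relaxed molecules of the two sides at ωB97M-V/def2-TZVP//B3LYP-D3(BJ)/def2-SVP in the gas phase. Getting to the saddle geometry takes 19.5 kcal/mol of electronic energy to distort partner A into its transition-state shape at B3LYP-D3(BJ)/def2-SVP in the gas phase. The other molecule takes 6.2 kcal/mol of electronic energy to distort partner B into its transition-state shape at B3LYP-D3(BJ)/def2-SVP in the gas phase. Set against these costs stands an electronic interaction energy of -14.2 kcal/mol between the two distorted partners at the transition state at B3LYP-D3(BJ)/def2-SVP in the gas phase. The electronic picture of the climb comes out as an 11.6 kcal/mol barrier in electronic energy above the separated molecules at B3LYP-D3(BJ)/def2-SVP in the gas phase. The number to remember for this step is a 15.4 kcal/mol barrier in enthalpy above the separated molecules at ωB97M-V/def2-TZVP//B3LYP-D3(BJ)/def2-SVP in the gas phase. The blind forecast of 13.0 kcal/mol for the barrier in enthalpy above the separated molecules at ωB97M-V/def2-TZVP//B3LYP-D3(BJ)/def2-SVP in the gas phase came out 2.4 kcal/mol too low.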